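`C/[CH:5]=[N+:7](/C)[O-:2].C/[CH:3]=[CH:1]/C(F)(F)F>>C[C@@H:5]1[N:7](C)[O:2][C@@H:1](C(F)(F)F)[C@@H:3]1C`

`C/[CH:5]=[N+:7](/C)[O-:2].C/[CH:3]=[CH:1]/CO>>C[C@H:5]1[N:7](C)[O:2][C@H:1](CO)[C@H:3]1C`

One class holds both reactions shown: taken from left to right as drawn, either one is a 1,3-dipolar cycloaddition of a nitrone to an alkene.

The trifluoromethyl member and the hydroxymethyl member have the same nitrone on the left-hand side: C5 and N7 are joined by a double bond, each bears a methyl group, and O2 is attached to N7, with a formal positive charge on N7 and a formal negative charge on O2. Its partner in each member is an alkene with the double bond C3-C1, and C3 bears a methyl group. The right-hand side of each reaction is one molecule, a saturated ring of five atoms in the sequence C5, N7, O2, C1, C3. It has two bonds that the left-hand side has not: C5-C3 and O2-C1. C5-N7 drops to a single bond, C3-C1 drops to a single bond, and the two formal charges are gone. The one group that is changed stands on C1: a trifluoromethyl group in the trifluoromethyl member, a hydroxymethyl group in the hydroxymethyl member. On the left-hand side, C1 is an alkene carbon bearing this group. On the right-hand side, the group is on the ring carbon C1, which is bonded to O2 and C3, so it stands on an atom that carries a new bond.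

The four numbers rest on the structures optimised at B3LYP-D3(BJ)/def2-SVP; lower means further towards the negative; at 1.0 kcal/mol or less apart, two reaction energies are too close to call; neither the kind of energy nor the medium changes: each number is an electronic reaction energy in the gas phase; both reaction energies are defined alike: the difference between the separate, relaxed molecules of the two sides, with the left-hand side subtracted.

Taken at B3LYP-D3(BJ)/def2-SVP, the reaction energy is -28.4 kcal/mol in the trifluoromethyl member's case and -30.3 kcal/mol in the hydroxymethyl member's; the two differ by 1.9 kcal/mol, with the hydroxymethyl member the lower.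

The reaction energies at B3LYP-D3(BJ)/def2-TZVP are -20.0 kcal/mol (the trifluoromethyl member) and -23.1 kcal/mol (the hydroxymethyl member); the two differ by 3.1 kcal/mol, with the hydroxymethyl member the lower.

The difference, the hydroxymethyl member's reaction energy less the trifluoromethyl member's, is what a formal exchange would cost or give: the hydroxymethyl member's reaction forwards together with the trifluoromethyl member's backwards.

The shifts from B3LYP-D3(BJ)/def2-SVP to B3LYP-D3(BJ)/def2-TZVP are +8.4 kcal/mol (the trifluoromethyl member) and +7.2 kcal/mol (the hydroxymethyl member); that takes the difference from -1.9 kcal/mol to -3.1 kcal/mol: a change of 1.2 kcal/mol.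

In this class, where 542 pairs of 654 reactions are counted, a reaction energy shifts by 7.4 kcal/mol in the median, a difference by 0.6 kcal/mol (sizes only); eight in ten differences change by 1.2 kcal/mol at most; for the 389 pairs that can be ranked at B3LYP-D3(BJ)/def2-SVP, the ranking at B3LYP-D3(BJ)/def2-TZVP is the same in 358, reversed in none and too close to call in 31; this pair is one of the pairs counted for the class.

Looking ahead to the next pair of this class, take the difference at B3LYP-D3(BJ)/def2-TZVP to be its value at B3LYP-D3(BJ)/def2-SVP: within 1.2 kcal/mol of that value eight times out of ten; the ranking is kept in 358 of 389 ranked pairs; for a single reaction energy the median shift is 7.4 kcal/mol: at least twice a difference's 0.6 kcal/mol; the accuracy of either level is not what these counts test.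

Carried over unchanged, this pair's difference would be off by 1.2 kcal/mol, within the 1.2 kcal/mol allowed; the hydroxymethyl member stays the lower member, at B3LYP-D3(BJ)/def2-SVP and at B3LYP-D3(BJ)/def2-TZVP.

How often such an estimate holds was counted on some computed cases of the class; for further cases it may hold less often.

For steps of this kind the more reliable ωB97M-V/def2-TZVP puts the reaction energy about 12 kcal/mol lower than B3LYP-D3(BJ)/def2-TZVP does.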